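Student: Where along the path does the hydrogen in `Nc1ccco1` pass from one ring carbon to its neighbour, and how high is the climb?

Start with what the drawing shows. The reactant `Nc1c[cH:6][cH:2][o:5]1` is a five-membered ring of four carbons and the oxygen O5. C2 is bonded to O5, to C6 and to the hydrogen H2. C6 is the ring carbon next to C2 and carries a hydrogen of its own. The amino group sits on the other carbon bonded to O5, across the ring from C2. In the product `NC1=C[CH2:6][C-:2]=[O+:5]1` the ring is still closed. C2-H2 breaks and C6-H2 forms, so C6 ends up with two hydrogens and C2 with none. C2 is drawn with a negative formal charge and O5 with a positive one. The three reacting atoms C2, C6 and H2 make a three-membered ring at the transition state.

What would one expect from these structures alone? The forecaster reasoned that the reactant ring would be a stable starting point, and that the product with its two-coordinate C2 should lie high above it. The forecaster thought the reverse hydrogen shift should be easy, so the forward barrier was expected to sit a little above the energy of the product. For such a step the forecaster expected a transition state close to the product in shape. The forecaster argued that H2 would have to loosen from C2 and swing toward C6, and that bonding to C6 would develop only afterwards. It reasoned that no intermediate should appear and that the migration would be one smooth event.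

Now the conventions: what follows is electronic energy at B3LYP-D3(BJ)/def2-SVP in the gas phase wherever nothing else is named, with each barrier counted from the minimum at the reactant end of the path; bond orders are Wiberg bond orders in the IAO basis.

Follow H2 along the path and look at its two distances near the top, where it bridges the two carbons: 51% into the stretch of the path in which the bonds change, the energy at B3LYP-D3(BJ)/def2-SVP stands at 65.7 kcal/mol; C6-H2 is 1.27 Å long (bond order 0.50), C2-H2 is 1.39 Å long (0.40). For the climb this level gives a barrier of 65.7 kcal/mol in electronic energy above the minimum at the reactant end of the path at B3LYP-D3(BJ)/def2-SVP in the gas phase, and beside it stands a barrier of 62.1 kcal/mol in electronic energy above the minimum at the reactant end of the path at ωB97M-V/def2-TZVP//B3LYP-D3(BJ)/def2-SVP in the gas phase. On the height, the blind forecast of 72.0 kcal/mol for the barrier in electronic energy above the minimum at the reactant end of the path at B3LYP-D3(BJ)/def2-SVP in the gas phase came out 6.3 kcal/mol too high. As for the place of the saddle point, the transition state comes at 54% of the stretch of the path in which the bonds change, and the blind forecast that the transition state would be late holds: the transition state is late.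

Next, look at how H2 stands between its two carbons on the product side of the top: 75% into the stretch of the path in which the bonds change, the energy at B3LYP-D3(BJ)/def2-SVP stands at 62.9 kcal/mol; C6-H2 is 1.16 Å long (bond order 0.75), C2-H2 is 1.67 Å long (0.16).

Do the two bonds to H2 change in turn? For the new bond, C6-H2 reaches half of its change at 47% of the stretch of the path in which the bonds change; for the old one, C2-H2 reaches half of its change at 44% of that stretch. On the sequence, the blind forecast that C2-H2 would change before C6-H2 along the path stays open: the calculation does not settle it. On the course of the path as a whole, the forecast that the path would run in one stage holds: along the path the bonds change in one stage.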